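The bonds to make and break carry their atom labels in the reaction as drawn: `CS[CH:3]=[C:8]=O.C1CO[CH:5]=[CH:1]C1>>CS[C@@H:3]1[C:8](=O)[C@H:5]2OCCC[C@@H:1]12`. The step drawn here, read from left to right, is a [2+2] cycloaddition of a ketene with an alkene to a cyclobutanone.

C3-C1 and C8-C5 are the two bonds that have to be made. Nothing is broken outright: C3-C8 drops to a single bond, and C5-C1 drops to a single bond. The carbon-oxygen double bond on C8 stands on both sides of the reaction as drawn.

The ketene `CS[CH:3]=[C:8]=O` has a short core of C3, C8 and oxygen, joined by two double bonds. C3 carries one hydrogen and a methylthio group, with the sulfur attached straight to C3. C8 carries no hydrogen; its only neighbours are C3 and the oxygen.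

The alkene `C1CO[CH:5]=[CH:1]C1` is a six-membered ring of five carbons and one oxygen, and its one double bond lies between C5 and C1. C5 carries one hydrogen and the ring oxygen. C1 carries one hydrogen and a ring methylene group, the end of a chain of three methylene groups that runs round to the ring oxygen.

The pairing is fixed by the labels: the sulfur-bearing C3 joins C1, and the carbonyl carbon C8 joins the oxygen-bearing C5.

The product `CS[C@@H:3]1[C:8](=O)[C@H:5]2OCCC[C@H:1]21` holds a new four-membered ring, a cyclobutanone, which shares one bond with the six-membered ring of the alkene partner. C8 is now its ketone carbon, bonded to C3 and C5. C3 keeps the methylthio group and C5 the ring oxygen, each with its hydrogen, and C1 keeps its hydrogen and its ring methylene group. C3, C5 and C1 are stereocentres in the product as drawn.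

Geometries from B3LYP-D3(BJ)/def2-SVP; on them electronic energies in the gas phase, barriers from the separated molecules. At M06-2X/def2-TZVP this step's barrier is 26.9 kcal/mol, at ωB97M-V/def2-TZVP 27.4 kcal/mol: a move by +0.5 kcal/mol. The 86 steps of its class computed alike show +0.1 kcal/mol in the median for that change, eight of ten between -0.5 kcal/mol and +0.5 kcal/mol: this step lies at the upper edge of that span. Between M06-2X/def2-TZVP and ωB97M-V/def2-TZVP the class's median move is small, +0.1 kcal/mol: on a next step of this class computed alike it is the allowance that counts: 0.6 kcal/mol around the barrier at M06-2X/def2-TZVP with the median added, as in eight of ten or more of these steps. On this step itself 26.9 kcal/mol with the median added gives 27.0 kcal/mol, 0.4 kcal/mol from the 27.4 kcal/mol at ωB97M-V/def2-TZVP: within that allowance.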